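Six atoms carry all the change in `Fc1ccccc1[C:3]([CH2:8][O:5][CH:1]=[CH2:7])=[CH2:9]`: C7, C1, O5, C8, C3 and C9, in that order along the chain. C7 and C9 are the two terminal methylene carbons, one on the vinyl ether side and one on the alkene that bears the fluorophenyl ring. When C7-C9 forms, the chain is joined end to end, and at the saddle point the reacting atoms form a ring of six in a chair shape.

The remaining changes can be read straight off the drawings. O5-C8 breaks. C1-O5 rises to a double bond and becomes the aldehyde group. C8-C3 rises to a double bond, so the alkene moves across C3 while the aryl group stays where it was. C7-C1 drops to a single bond, and C3-C9 drops to a single bond. The product is `C=C(CCC=O)c1ccccc1F`.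

What does a synthetic chemist want from the calculation? How high is the climb to that chair, and how does the number differ when other levels are applied to the same optimised structures? One convention comes ahead of any number: unless something else is named, an energy here is an electronic energy at B3LYP-D3(BJ)/def2-SVP in the gas phase, and a barrier is counted from the reactant at its lowest located minimum.

At the geometry's own level the chair saddle point has a barrier of 26.1 kcal/mol in electronic energy above the reactant at its lowest located minimum at B3LYP-D3(BJ)/def2-SVP in the gas phase. The other levels are single points on the saddle point and the minima found there. Going through the levels by name, the barrier in electronic energy above the reactant at its lowest located minimum in the gas phase, always with the saddle point and the minima on both sides as optimised at B3LYP-D3(BJ)/def2-SVP, comes to 26.1 kcal/mol at B3LYP-D3(BJ)/def2-SVP, 24.0 kcal/mol at B3LYP-D3(BJ)/6-31G(d), 30.7 kcal/mol at M06-2X/6-311+G(d,p), 28.6 kcal/mol at PBE0-D3(BJ)/def2-SVP, 30.6 kcal/mol at ωB97M-V/def2-TZVP and 30.2 kcal/mol at ωB97X-D/6-311+G(d,p).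

What does the rearrangement release once the aldehyde is made? The computed answer is a reaction energy of -17.5 kcal/mol in electronic energy between the separate, relaxed molecules of the two sides at B3LYP-D3(BJ)/def2-SVP in the gas phase. With the other basis set the result is a reaction energy of -18.7 kcal/mol in electronic energy between the separate, relaxed molecules of the two sides at B3LYP-D3(BJ)/6-31G(d)//B3LYP-D3(BJ)/def2-SVP in the gas phase. The next single point yields a reaction energy of -16.9 kcal/mol in electronic energy between the separate, relaxed molecules of the two sides at M06-2X/6-311+G(d,p)//B3LYP-D3(BJ)/def2-SVP in the gas phase. Then comes a reaction energy of -18.8 kcal/mol in electronic energy between the separate, relaxed molecules of the two sides at PBE0-D3(BJ)/def2-SVP//B3LYP-D3(BJ)/def2-SVP in the gas phase.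

Now the shifts of the barrier against the geometry's own level, in the same order. In electronic energy in the gas phase, the change from B3LYP-D3(BJ)/def2-SVP to B3LYP-D3(BJ)/6-31G(d)//B3LYP-D3(BJ)/def2-SVP lowers the barrier, counted from the reactant at its lowest located minimum, by 2.1 kcal/mol. In electronic energy in the gas phase, the change from B3LYP-D3(BJ)/def2-SVP to M06-2X/6-311+G(d,p)//B3LYP-D3(BJ)/def2-SVP raises the barrier, counted from the reactant at its lowest located minimum, by 4.6 kcal/mol. In electronic energy in the gas phase, the change from B3LYP-D3(BJ)/def2-SVP to PBE0-D3(BJ)/def2-SVP//B3LYP-D3(BJ)/def2-SVP raises the barrier, counted from the reactant at its lowest located minimum, by 2.5 kcal/mol. In electronic energy in the gas phase, the change from B3LYP-D3(BJ)/def2-SVP to ωB97M-V/def2-TZVP//B3LYP-D3(BJ)/def2-SVP raises the barrier, counted from the reactant at its lowest located minimum, by 4.5 kcal/mol. In electronic energy in the gas phase, the change from B3LYP-D3(BJ)/def2-SVP to ωB97X-D/6-311+G(d,p)//B3LYP-D3(BJ)/def2-SVP raises the barrier, counted from the reactant at its lowest located minimum, by 4.0 kcal/mol.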